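`CC(C)[N:8]=[N+:9]=[N-:5].C[C:4]1=[CH:6]C1`

The ring in which the bonds change has five atoms: N8, N9 and N5 from the azide chain, C4 and C6 from the double bond of the cyclopropene. The whole reaction, with labels on the atoms that matter, is `CC(C)[N:8]=[N+:9]=[N-:5].C[C:4]1=[CH:6]C1>>CC(C)[N:8]1[N:9]=[N:5][C@@:4]2(C)C[C@@H:6]12`.

Take the two molecules in turn. One is isopropyl azide, `CC(C)[N:8]=[N+:9]=[N-:5]`: a chain of three nitrogens, drawn with a positive charge on the middle one, N9, and a negative charge on the end one, N5. N8 is the nitrogen at the other end, and it carries the isopropyl group. The other molecule is methylcyclopropene, `C[C:4]1=[CH:6]C1`. It is a three-membered carbon ring with one double bond and one methylene corner. C4 carries a methyl group, C6 carries one hydrogen, and the methylene links the two.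

The drawings show what happens at these atoms. N8-C6 forms, joining the isopropyl-bearing nitrogen to the hydrogen-bearing alkene carbon, and N5-C4 forms, joining the bare end of the azide to the methyl-bearing alkene carbon. N8-N9 drops to a single bond and C6-C4 drops to a single bond. N9-N5 is drawn as a double bond in both the azide and the product.

The product is `CC(C)[N:8]1[N:9]=[N:5][C@@:4]2(C)C[C@@H:6]12`, with no formal charges left in the drawing. It has a five-membered ring of three nitrogens and two carbons, fused to a three-membered carbon ring through a shared carbon-carbon bond. The isopropyl group stays on N8, now a ring nitrogen. The methyl group stays on C4, one of the two fusion carbons, which has no hydrogen. The hydrogen stays on C6, the other fusion carbon. The methylene stays as the third corner of the three-membered ring. N9 and N5 carry no group in either drawing.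

For this reaction's class there is a card, counted over 52 reactions that we computed ourselves; as drawn, each is a 1,3-dipolar cycloaddition of an azide to an alkene, and each has a path that joins its two ends; all of them pair an azide with a cyclopropene. Energies are electronic energies at ωB97M-V/def2-TZVP//B3LYP-D3(BJ)/def2-SVP in the gas phase; a barrier counts from the separated molecules. On the card the middle eight tenths of the barriers run from 13.7 kcal/mol to 15.8 kcal/mol, around a median of 14.8 kcal/mol. With each member left out in turn, the median of the others misses its barrier by 0.9 kcal/mol on the mean and comes within two kcal/mol for 90% of them. The card's estimate for this reaction, made without it, comes to 14.7 kcal/mol. Calculated, the barrier is 15.5 kcal/mol. This barrier lies inside the span in which eight of ten of the card's barriers lie. The estimate is 0.8 kcal/mol too low; this miss is about as large as the card's mean error, 0.9 kcal/mol. At the saddle point, N8-C6: between 2.21 Å and 2.31 Å in eight of ten of the card's reactions, 2.25 Å by the card's estimate, 2.23 Å in the calculation; N5-C4: between 2.19 Å and 2.26 Å in eight of ten of the card's reactions, 2.23 Å by the card's estimate, 2.26 Å in the calculation. The saddle point is early, judged by how far the bond changes have come.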